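`CO[Si:8]C.C[SiH3:6]`

As drawn, the silicon atom Si8 in `CO[Si]C` carries two groups, a methoxy group and a methyl group, and bears no hydrogen. Its partner `C[SiH3:6]` has one methyl group on Si6, and the other three positions on that silicon are taken by hydrogens, among them H6. With the reacting atoms labelled, the step reads `CO[Si:8]C.C[SiH3:6]>>CO[Si@H:8](C)[SiH2:6]C`. As drawn, from left to right, this step is an insertion of a silylene into the Si-H bond of a hydrosilane. Two bonds form and one breaks: Si8-Si6 forms, Si8-H6 forms, and Si6-H6 breaks. In the product `CO[Si@H:8](C)[SiH2:6]C`, Si8 bears four substituents: the methoxy group, the methyl group, the former H6 and the silyl group built on Si6.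

The saddle point of this step and the minima on both sides were optimised at B3LYP-D3(BJ)/def2-SVP in the gas phase, the geometry's own level; every other level in this discussion is a single point on those geometries. Two questions are open at this stage. How high is the barrier at the geometry's own level, and what is the reaction energy? And what do those two quantities come to at other levels on the same structures?

Unless something else is named, an energy here is an electronic energy at B3LYP-D3(BJ)/def2-SVP in the gas phase, and a barrier is counted from the separated molecules. The saddle point comes out with a barrier of 10.3 kcal/mol in electronic energy above the separated molecules at B3LYP-D3(BJ)/def2-SVP in the gas phase. Between the two ends of the step lies a -39.2 kcal/mol reaction energy in electronic energy between the separate, relaxed molecules of the two sides at B3LYP-D3(BJ)/def2-SVP in the gas phase.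

Consider first the level that keeps the basis set of the geometry's own level and carries no dispersion term: its single points yield a barrier of 15.3 kcal/mol in electronic energy above the separated molecules at B3LYP/def2-SVP//B3LYP-D3(BJ)/def2-SVP in the gas phase. For the two ends of the step, the calculation has a -34.3 kcal/mol reaction energy in electronic energy between the separate, relaxed molecules of the two sides at B3LYP/def2-SVP//B3LYP-D3(BJ)/def2-SVP in the gas phase. At B3LYP-D3(BJ)/def2-SVP, in electronic energy, the D3(BJ) dispersion term lowers the barrier, counted from the separated molecules, by 5.0 kcal/mol.

The basis set is the next thing to vary, with the dispersion term back in place: single points on the same geometries yield a barrier of 11.6 kcal/mol in electronic energy above the separated molecules at B3LYP-D3(BJ)/6-31G(d)//B3LYP-D3(BJ)/def2-SVP in the gas phase. Between the two ends stands a -39.4 kcal/mol reaction energy in electronic energy between the separate, relaxed molecules of the two sides at B3LYP-D3(BJ)/6-31G(d)//B3LYP-D3(BJ)/def2-SVP in the gas phase. Going from B3LYP-D3(BJ)/def2-SVP to B3LYP-D3(BJ)/6-31G(d)//B3LYP-D3(BJ)/def2-SVP, in electronic energy in the gas phase, raises the barrier, counted from the separated molecules, by 1.3 kcal/mol.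

Two levels remain, each with another functional and another basis set, and the first of these assigns the saddle point a barrier of 10.3 kcal/mol in electronic energy above the separated molecules at ωB97M-V/def2-TZVP//B3LYP-D3(BJ)/def2-SVP in the gas phase. For the ends of the step it has a -37.6 kcal/mol reaction energy in electronic energy between the separate, relaxed molecules of the two sides at ωB97M-V/def2-TZVP//B3LYP-D3(BJ)/def2-SVP in the gas phase. Going from B3LYP-D3(BJ)/def2-SVP to ωB97M-V/def2-TZVP//B3LYP-D3(BJ)/def2-SVP, in electronic energy in the gas phase, moves the barrier, counted from the separated molecules, by 0.0 kcal/mol, which counts as about the same. The second assigns the saddle point a barrier of 11.5 kcal/mol in electronic energy above the separated molecules at ωB97X-D/6-311+G(d,p)//B3LYP-D3(BJ)/def2-SVP in the gas phase. For the ends of the step there stands a -40.1 kcal/mol reaction energy in electronic energy between the separate, relaxed molecules of the two sides at ωB97X-D/6-311+G(d,p)//B3LYP-D3(BJ)/def2-SVP in the gas phase. Going from B3LYP-D3(BJ)/def2-SVP to ωB97X-D/6-311+G(d,p)//B3LYP-D3(BJ)/def2-SVP, in electronic energy in the gas phase, raises the barrier, counted from the separated molecules, by 1.2 kcal/mol.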